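The forecaster saw the two drawn structures, the list of bonds that change, the level of theory and the medium; it saw no energy, no length and no bond order from the calculation. The reaction is `Cl[C:4]#[N+:9][O-:3].COC(=O)C1=CC(=O)[CH:2]=[CH:6]C1=O>>COC(=O)C1=CC(=O)[C@H:2]2[O:3][N:9]=[C:4](Cl)[C@H:6]2C1=O`. To name the molecules, partner A is `[O-:3][N+:9]#[C:4]Cl`, which bears O3, C4 and N9, and partner B is `COC(=O)C1=CC(=O)[CH:2]=[CH:6]C1=O`, which bears C2 and C6. In partner A the chlorine sits on C4, which is joined to N9, and N9 carries O3 with its formal negative charge. In partner B the atoms C2 and C6 are the two ends of a ring double bond that bears only hydrogen atoms, each end standing next to a ring carbonyl group; the methyl ester group sits on the other double bond of the six-membered ring. Two bonds form, C4-C6 and O3-C2, and the product `COC(=O)C1=CC(=O)[C@H]2ON=C(Cl)[C@H]2C1=O` holds a new five-membered ring fused to the old six-membered one.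

The forecaster reasoned that the double bond between C2 and C6 would be electron-poor, since two carbonyl groups flank it and the ester group was thought to withdraw further. It mistook C4 for the nucleophilic end of partner A, which in a nitrile oxide is the oxygen, and reasoned that O3 would close more slowly. The carbon-carbon contact was therefore expected to be the shorter of the two at the saddle point, and the carbon-oxygen contact was expected to be the longer. On the same premise, the chlorine on C4 was expected to damp the nucleophilicity of that carbon slightly, so that the difference between the two contacts should stay moderate. The forecaster argued that an activated partner and a strongly exergonic ring closure should place the saddle point early. The forecaster assumed a low electronic barrier for such a pair, and it expected the tightening of the complex into a cyclic geometry to add a penalty in free energy.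

The geometry comes before the energies. At the saddle point the reacting atoms form a ring of five atoms, and along the path the bonds change in one stage. The optimised structure has C4-C6 measuring 2.23 Å at the transition state, against C4-C6 measuring 1.52 Å at the product end of the path. The blind forecast of 2.18 Å for C4-C6 at the transition state is 0.05 Å shorter than the calculated value and counts as a hit. The second contact appears as O3-C2 measuring 2.35 Å, and the path ends with O3-C2 measuring 1.47 Å at the product end of the path. On this oxygen end, the blind forecast of 2.40 Å for O3-C2 at the transition state is 0.05 Å longer than the calculated value and counts as a hit.

The next question is how far the electrons have moved at that geometry. For the terms, by bond order is meant the Wiberg bond order in the IAO basis, by charge the IAO charge, at B3LYP-D3(BJ)/def2-SVP. In the calculation, C4-C6 has made 27% of its change in bond order at the transition state, and O3-C2 has made 21% of its change in bond order. Within the two partners the saddle point shows C4-N9 with a bond order of 2.04, C6-C2 with a bond order of 1.56 and O3-N9 with a bond order of 1.43. As a single figure, the two forming bonds have made 24% of their change in bond order on average. Regarding the position of the saddle point on the path, the blind forecast that the transition state would be early holds: this is an early transition state.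

The energies remain. As a convention, what follows is free energy (harmonic, 1 atm) at ωB97M-V/def2-TZVP on geometries from B3LYP-D3(BJ)/def2-SVP in the gas phase wherever nothing else is named, with each barrier counted from the complex of the two partners. The closure of the ring comes with a -40.1 kcal/mol reaction energy in free energy (harmonic, 1 atm) between the minima at the two ends of the path at ωB97M-V/def2-TZVP//B3LYP-D3(BJ)/def2-SVP in the gas phase. Across the functionals, on the geometries optimised at B3LYP-D3(BJ)/def2-SVP, the saddle point's and those of the minima on both sides, the barrier in free energy (harmonic, 1 atm) above the complex of the two partners in the gas phase comes to 11.1 kcal/mol at B3LYP-D3(BJ)/def2-SVP, 14.6 kcal/mol at M06-2X/6-31G(d), 10.3 kcal/mol at PBE0-D3(BJ)/def2-SVP, 12.9 kcal/mol at ωB97X-D/6-311+G(d,p) and 13.5 kcal/mol at ωB97M-V/def2-TZVP. The blind forecast of 15.0 kcal/mol for the barrier in free energy (harmonic, 1 atm) above the complex of the two partners at ωB97M-V/def2-TZVP//B3LYP-D3(BJ)/def2-SVP in the gas phase lies 1.5 kcal/mol over the calculated value and counts as a hit.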